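A: On seeing `C1COC([C@H:3]([CH:4]=[CH2:7])[O:8][C:6]#[N:1])O1` next to `C1COC(/[CH:3]=[CH:4]/[CH2:7][N:1]=[C:6]=[O:8])O1`, the forecaster thought of a shift around a closed loop of reacting atoms. Read the drawings with me. O8 sits on C3, and C3 carries the vinyl group made of C4 and C7 as well as the five-membered dioxolane ring. O8 is also tied to C6, which is triply bonded to N1.

B: And in the product?

A: N1-C7 forms and O8-C3 breaks. The drawn double bond moves over: C4-C7 drops to a single bond, C3-C4 rises to a double bond. In the cyanate part N1-C6 goes from triple to double as drawn, and C6-O8 rises to a double bond.

B: What did the forecaster make of the energetics?

A: The forecaster reasoned that the isocyanate should be much more stable than the cyanate. It reasoned that a shift releasing so much energy should have its transition state displaced toward the reactant side. The breaking bond was expected to be stretched only in part, and the forming bond was expected to be still long.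

B: Anything about the groups on the loop?

A: The forecaster thought, probably mistakenly, that the acetal group could steady positive character growing at C3; in fact the acetal oxygens withdraw electrons inductively and cannot conjugate with C3. It thought the cyano nitrogen nucleophilic enough that the new bond would not need to be advanced at the top. The weak breaking bond and that supposed help at C3 should, the forecaster argued, keep the barrier moderate.

B: Then to the optimised saddle point. What is its shape?

A: The reacting atoms C3, C4, C7, N1, C6 and O8 close a ring of six atoms, and the path runs in one stage.

B: How long is the new contact there?

A: The saddle point has an N1-C7 distance of 2.47 Å at the transition state, against an N1-C7 distance of 1.45 Å at the product end of the path. The blind forecast of 2.20 Å for N1-C7 at the transition state came out 0.27 Å too short.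

B: And the bond that goes?

A: It starts with an O8-C3 distance of 1.48 Å at the reactant end of the path and the calculation finds an O8-C3 distance of 2.03 Å at the transition state. For this length, the forecast of 1.95 Å for O8-C3 came out 0.08 Å too short, which counts as a hit.

B: Lengths are one gauge. How far have the bonds changed electronically?

A: A word on definitions: the bond orders are of Wiberg's kind, in the IAO basis and the charges are IAO charges, at B3LYP-D3(BJ)/def2-SVP. By that gauge O8-C3 has made 59% of its change in bond order at the transition state, while N1-C7 has made 17% of its change in bond order.

B: The remaining bonds of the ring?

A: The allyl part shows a bond order of 1.35 for C3-C4 and a bond order of 1.61 for C4-C7. The cyanate part shows a bond order of 1.49 for C6-O8 and a bond order of 2.41 for N1-C6.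

B: Do the charges move?

A: The leaving oxygen goes from O8 with a charge of -0.30 e at the reactant end of the path to O8 with a charge of -0.40 e at the transition state. The carbon it leaves goes from C3 with a charge of 0.08 e at the reactant end of the path to C3 with a charge of 0.02 e at the transition state. By these charges, the guess that positive character would grow at C3 did not hold.

B: Where on the path does that put the saddle point?

A: Over both bonds, the two forming and breaking bonds have made 38% of their change in bond order on average. On its position, then: the blind forecast that the transition state would be early holds: the saddle point is early.

B: Now the energies. Under which convention?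

A: Here what follows is electronic energy at ωB97M-V/def2-TZVP on geometries from B3LYP-D3(BJ)/def2-SVP in the gas phase wherever nothing else is named, with each barrier counted from the minimum at the reactant end of the path. The computed path ends with a -25.7 kcal/mol reaction energy in electronic energy between the minima at the two ends of the path at ωB97M-V/def2-TZVP//B3LYP-D3(BJ)/def2-SVP in the gas phase.

B: Does a surrounding medium touch the barrier?

A: In the continuum treatment, going from the gas phase to the SMD (solvation model based on density) continuum model of acetonitrile at B3LYP-D3(BJ)/def2-SVP, in electronic energy, lowers the barrier, counted from the reactant at its lowest located minimum, by 1.4 kcal/mol.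

B: And the height itself, across the functionals?

A: Going through them, the barrier in electronic energy above the minimum at the reactant end of the path in the gas phase, always with the saddle point and the minima on both sides as optimised at B3LYP-D3(BJ)/def2-SVP, comes to 13.6 kcal/mol at B3LYP-D3(BJ)/def2-SVP, 12.2 kcal/mol at B3LYP-D3(BJ)/def2-TZVP, 15.7 kcal/mol at PBE0-D3(BJ)/def2-TZVP, 18.1 kcal/mol at ωB97X-D/6-311+G(d,p) and 18.9 kcal/mol at ωB97M-V/def2-TZVP. The blind forecast of 23.0 kcal/mol for the barrier in electronic energy above the minimum at the reactant end of the path at ωB97M-V/def2-TZVP//B3LYP-D3(BJ)/def2-SVP in the gas phase came out 4.1 kcal/mol too high.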